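In `CC[C:1](=[O:7])/[CH:2]=[C:5](/C)[O:6][C:3](=O)c1ccco1>>CC/[C:1]([O:7][C:3](=O)c1ccco1)=[CH:2]/[C:5](C)=[O:6]` one bond has to be made, O7-C3, and one has to be broken, O6-C3. The step drawn here, read from left to right, is a 1,5-shift of an acyl group between the two oxygens of an enol ester of a 1,3-dicarbonyl compound. The reactant `CC[C:1](=[O:7])/[CH:2]=[C:5](/C)[O:6][C:3](=O)c1ccco1` contains the chain of atoms O7, C1, C2, C5, O6, and C3 is bonded to O6 at the end of that chain. C1 is a ketone carbon: it carries O7 as its carbonyl oxygen, an ethyl group and C2. C2 bears one hydrogen and is doubly bonded to C5. C5 carries a methyl group and the enol oxygen O6. O6 is singly bonded to C3, the carbonyl carbon of the acyl group. Besides its own carbonyl oxygen, C3 bears a furan ring, joined through the ring carbon next to the ring oxygen. As drawn, C1 and O6 stand on the same side of the C2-C5 double bond. Four further bonds change along with the two named at the outset. C1-C2 rises to a double bond, and C5-O6 rises to a double bond. O7-C1 drops to a single bond, and C2-C5 drops to a single bond. The product `CC/[C:1](=[CH:2]/[C:5](C)=[O:6])[O:7][C:3](=O)c1ccco1` carries the acyl group on O7. C1 now bears O7 as an ester oxygen, the ethyl group and a double bond to C2, while C5 is a ketone carbon bearing O6 as its carbonyl oxygen and the methyl group. As drawn, O7 and C5 stand on the same side of the C1-C2 double bond. Reactant and product are isomers, and neither carries a formal charge. Gas phase, electronic energies, barriers from the reactant at its lowest located minimum; the geometries come from B3LYP-D3(BJ)/def2-SVP. Between B3LYP-D3(BJ)/def2-SVP and B3LYP-D3(BJ)/def2-TZVP this step's barrier moves by +0.1 kcal/mol: from 15.3 kcal/mol to 15.4 kcal/mol. Its class, 160 steps computed alike, has a median of -0.1 kcal/mol for that change, with eight of ten from -0.5 kcal/mol to +0.7 kcal/mol: this step lies inside that span. The class's median move, -0.1 kcal/mol, is small: what counts on a next step of this class computed alike is the allowance: the barrier at B3LYP-D3(BJ)/def2-SVP with the median added came within 0.8 kcal/mol of the barrier at B3LYP-D3(BJ)/def2-TZVP in eight of ten or more of these steps. For this step the sum is 15.2 kcal/mol and the barrier at B3LYP-D3(BJ)/def2-TZVP 15.4 kcal/mol: 0.2 kcal/mol apart, within the allowance.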